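Which bonds do you have to make and break, label by label, in this reaction: `C1CCC[C:4](=[O+:5][O-:2])CC1.[OH2:8]>>C1CCC[C:4]([O:5][OH:2])([OH:8])CC1`? As drawn, from left to right, this step is an addition of the O-H bond of a single water or alcohol molecule across a carbonyl oxide, computed in the gas phase. You make two new bonds, C4-O8 and O2-H8, and you break one, O8-H8. C4-O5 drops to a single bond. What are you starting from? The molecule on the left is a carbonyl oxide built on a ring of seven carbons: six methylene groups and one carbon that carries the two-oxygen chain. That carbon is C4, which has two ring methylene neighbours and no hydrogen. O5, bound to C4, is drawn with a formal positive charge, and O2, the terminal oxygen, with a formal negative charge. Its partner is one water molecule, in which O8 bears H8 and a second hydrogen. And what stands on the right? You get one neutral molecule, with no formal charges anywhere. H8 passes from O8 to O2, and that makes a hydroperoxide group attached to C4 through O5. O8 now stands on C4 as a hydroxyl group and carries the remaining hydrogen of the water. C4 therefore bears two oxygens, O5 and O8, beside its two ring neighbours.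

All energies are electronic energies in the gas phase; one set of geometries, optimised at B3LYP-D3(BJ)/def2-SVP, serves both levels; a reaction energy is the difference between the separate, relaxed molecules of the two sides. The reaction energy of this step is -41.4 kcal/mol at B3LYP-D3(BJ)/def2-SVP, -31.7 kcal/mol at B3LYP-D3(BJ)/def2-TZVP: a shift of +9.7 kcal/mol. Among the 95 steps counted for this class, the same change of level shifts the reaction energy by +8.8 kcal/mol in the median, by +6.6 kcal/mol to +10.3 kcal/mol in eight of ten; this step, one of those counted, lies inside that span. Given a further step of the class, add 8.8 kcal/mol to its reaction energy at B3LYP-D3(BJ)/def2-SVP to estimate the one at B3LYP-D3(BJ)/def2-TZVP, give or take 2.2 kcal/mol, that span's farthest reach from its median; that margin is on the change of level alone. Worked on this step, -41.4 kcal/mol plus 8.8 kcal/mol makes -32.6 kcal/mol, against -31.7 kcal/mol at B3LYP-D3(BJ)/def2-TZVP, 0.9 kcal/mol away, inside the margin. B3LYP-D3(BJ)/def2-TZVP puts this step's reaction energy too high: on the same geometries ωB97M-V/def2-TZVP gives -39.8 kcal/mol.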